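`c1c(nc2n(n[c:4](c2Br)[O-:5])c1C)C.c1(F)ccc([CH2:1][Br:2])cc1`

The first thought on seeing these structures goes to the anionic oxygen O5 and to the methylene carbon C1 that bears Br2: `c1c(nc2n(n[c:4](c2Br)[O-:5])c1C)C.c1(F)ccc([CH2:1][Br:2])cc1>>c12nc(C)cc(C)n2n[c:4]([O:5][CH2:1]c2ccc(F)cc2)c1Br.[Br-:2]`.

What happens here is a halide displacement at carbon by an aryloxide.

The forecaster pictured O5 attacking C1 from the back while bromide left from the opposite side.

How high should the barrier be? The forecaster reasoned that the charge on O5 should spread into the fused ring system with its several nitrogens. It argued that the bromine next to O5 should add an inductive pull. The forecaster judged this oxygen to be much less basic than a simple alkoxide, and it expected a weaker nucleophile than an ordinary phenoxide. The forecaster concluded that some intrinsic barrier should remain. C1 was thought to be a good electrophile, and bromide should be an excellent leaving group. The forecaster expected the para fluorine to have little effect.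

What should the transition state look like? The forecaster expected the ring on C1 to stabilise an open structure. It pictured a forming O5-C1 contact that would be long and a stretched C1-Br2 bond.

Now for the calculation. The origin of energies and coordinates is OrbMol v2, a neural network potential. Gas-phase free energy (Grimme's treatment of low modes, at 298 K and 1 atm) is meant, measured from the complex of the two partners, if nothing else is said.

How high does the barrier lie, then? The climb comes out as a 15.2 kcal/mol barrier. The blind guess of 13.0 kcal/mol for the barrier was 2.2 kcal/mol too low. The path was traced from one starting conformer.

Next, how far have the charges and the bonds changed at the transition state? GFN2-xTB yielded charges and Wiberg bond orders. Of the two partners, the substrate has given up charge at the saddle point, and the fluorobenzyl bromide has taken up charge at the transition state.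

What of the bonds around O5? The computation shows a bond order of 0.26 for O5-C1 at the saddle point, next to a bond order of 1.36 for C4-O5. Two pictures frame the forming bond: O5-C1 at 1.45 Å in the path's last minimum, and O5-C1 at 2.08 Å in the transition structure. The guess of 2.02 Å for O5-C1 turned out 0.06 Å too short.

And the bond to bromine? The breaking bond stands at a bond order of 0.49 for C1-Br2. The optimised structures have a C1-Br2 distance of 1.98 Å at the path's reactant end and C1-Br2 at 2.49 Å at the transition state. The forecast of 2.37 Å for C1-Br2 came out 0.12 Å too short. The potential was fitted to ωB97M-V/def2-TZVPD.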